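Two terminal methylene carbons meet in this step, and the drawing says what stands next to each. In the first molecule, `[CH2:3]=[CH:2][O-:1]`, C3 is double-bonded to C2, and C2 carries O1, the atom with the formal negative charge. In the second molecule, `CC(C)(C)O[C:5](=O)[CH:9]=[CH2:6]`, C6 is double-bonded to C9, and C9 carries C5, the carbon of the ester group, which holds a carbonyl oxygen and a tert-butoxy oxygen. C3 and C6 each bear two hydrogens and nothing else beside their carbon neighbour. The whole step as drawn is `[CH2:3]=[CH:2][O-:1].CC(C)(C)O[C:5](=O)[CH:9]=[CH2:6]>>CC(C)(C)O/[C:5]([O-])=[CH:9]\[CH2:6][CH2:3][CH:2]=[O:1]`.

As drawn, from left to right, this step is a Michael addition of an enolate or phenolate through carbon.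

One bond forms in the drawing, C3-C6, and it joins the two molecules into one chain of carbons. The other changes can be read off the same drawing. On the side of C3, C3-C2 drops to a single bond and C2-O1 rises to a double bond, so C2 becomes an aldehyde carbon. On the side of C6, C6-C9 drops to a single bond, C9-C5 rises to a double bond and the bond from C5 to its carbonyl oxygen drops to a single bond, and the formal negative charge now stands on that oxygen of C5, which keeps its tert-butoxy oxygen. Energies and positions along the path come from the calculation.

What follows is electronic energy at B3LYP-D3(BJ)/ma-def2-SVP (with p functions on hydrogen) in a conductor-like polarizable continuum model of dimethyl sulfoxide wherever nothing else is named, with each barrier counted from the complex of the two partners; the geometries were optimised in that medium too. The bond orders are of Wiberg's kind, in the IAO basis and the charges are IAO charges. The path has a single stage.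

The bond to look at is C3-C6, the new one between the two methylene carbons: at 23% of the stretch of the path in which the bonds change the electronic energy at B3LYP-D3(BJ)/ma-def2-SVP (with p functions on hydrogen) in a conductor-like polarizable continuum model of dimethyl sulfoxide is 3.8 kcal/mol above the complex of the two partners, with C3-C6 at 2.68 Å (bond order 0.10).

Where does the transition state lie? The transition state lies at 59% of the stretch of the path in which the bonds change. How high does it stand? The calculation finds a 6.6 kcal/mol barrier in electronic energy above the complex of the two partners at B3LYP-D3(BJ)/ma-def2-SVP (with p functions on hydrogen) in a conductor-like polarizable continuum model of dimethyl sulfoxide. A second level, on the same geometry, puts the climb at a 12.8 kcal/mol barrier in electronic energy above the complex of the two partners at ωB97M-V/def2-TZVP//B3LYP-D3(BJ)/ma-def2-SVP (with p functions on hydrogen) in a conductor-like polarizable continuum model of dimethyl sulfoxide.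

What length and bond order does C3-C6 have at the saddle point? At 59% of the stretch of the path in which the bonds change the electronic energy at B3LYP-D3(BJ)/ma-def2-SVP (with p functions on hydrogen) in a conductor-like polarizable continuum model of dimethyl sulfoxide is 6.6 kcal/mol above the complex of the two partners, with C3-C6 at 2.21 Å (bond order 0.37). How far has the bond change come there? Judged by how far the bond change has come at the transition state, 39% (under 40% early, over 60% late), the transition state is early; the per cent of the stretch says where it lies on the way, which is another measure.

Where on the path does C3-C6 reach the midpoint of its change? C3-C6 is half changed at 66% of the stretch of the path in which the bonds change. Look again at C3-C6: at 73% of the stretch of the path in which the bonds change the electronic energy at B3LYP-D3(BJ)/ma-def2-SVP (with p functions on hydrogen) in a conductor-like polarizable continuum model of dimethyl sulfoxide is 5.3 kcal/mol above the complex of the two partners, with C3-C6 at 2.01 Å (bond order 0.58).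

At 73% of that stretch the path is not yet at its end: the energy there lies 12.2 kcal/mol above the minimum at the product end of the path. For the step as a whole, the calculation gives a -6.9 kcal/mol reaction energy in electronic energy between the minima at the two ends of the path at B3LYP-D3(BJ)/ma-def2-SVP (with p functions on hydrogen) in a conductor-like polarizable continuum model of dimethyl sulfoxide.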